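On the ylide `C/[N+:1]([CH2-:7])=[CH:4]\[C:2](C)=[O:9]`, C4 carries an acetyl group, N1 carries a methyl group, and C7 is a bare methylene end. The partner is a terminal alkyne, `FC(F)(F)[C:8]#[CH:10]`, with a trifluoromethyl group on C8 and a hydrogen on C10. In the other member C8 holds a methoxymethyl group instead, as in `C#CCOC`, and the ylide stays the same. The reaction as drawn is `C/[N+:1]([CH2-:7])=[CH:4]\[C:2](C)=[O:9].FC(F)(F)[C:8]#[CH:10]>>C[N:1]1[CH2:7][C:8](C(F)(F)F)=[CH:10][C@@H:4]1[C:2](C)=[O:9]`. Two bonds form, C4-C10 and C7-C8, N1-C4 drops to a single bond, and C10-C8 ends as a double bond in the product. The one change sits directly on C8, an atom that gains a bond.

The forecaster reasoned that the methoxymethyl group would act as a plain alkyl group and would hardly disturb the alkyne. The forecaster expected the trifluoromethyl group on C8 to pull down the alkyne's empty orbital and to strengthen its interaction with the filled orbital of the ylide. The forecaster judged that joining C7 to C8 would lose part of that gain. The forecaster expected the trifluoromethyl member to have the lower barrier all the same and guessed a size for the gap.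

What follows is electronic energy at ωB97M-V/def2-TZVP on geometries from B3LYP-D3(BJ)/def2-SVP in the gas phase, with each barrier counted from the separated molecules, wherever nothing else is named. The blind forecast that the trifluoromethyl member would have the lower barrier holds: the barrier in electronic energy above the separated molecules at ωB97M-V/def2-TZVP//B3LYP-D3(BJ)/def2-SVP in the gas phase for the methoxymethyl member, 3.5 kcal/mol, is higher than that for the trifluoromethyl member, -1.6 kcal/mol. As for the size of the gap, the blind forecast of 3.0 kcal/mol for the gap by which the trifluoromethyl member would lie below the other, both barriers taken in electronic energy above the separated molecules at ωB97M-V/def2-TZVP//B3LYP-D3(BJ)/def2-SVP in the gas phase, came out 2.1 kcal/mol too small. In the calculation, the barrier in electronic energy above the separated molecules at ωB97M-V/def2-TZVP//B3LYP-D3(BJ)/def2-SVP in the gas phase of the methoxymethyl member lies 5.1 kcal/mol above that of the trifluoromethyl member.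

Next come the transition states, and a chemist who has changed the group on C8 looks at the bond that C8 is making. The bond orders are of Wiberg's kind, in the IAO basis, at B3LYP-D3(BJ)/def2-SVP. At that bond, the share of its change in bond order that C7-C8 has made at the transition state of the methoxymethyl member, 26%, is larger than that at the transition state of the trifluoromethyl member, 20%. Taking the two new bonds within each member, C7-C8 and C4-C10 are about equally far along at the transition state of the trifluoromethyl member, and C7-C8 and C4-C10 are about equally far along at the transition state of the methoxymethyl member. Across the pair, the two members are about the same in the mean share of their change in bond order that the two forming bonds have made, the share of its change in bond order that C4-C10 has made and the synchronicity, all at the transition state. For the place of the saddle point on the path, the transition state is early in both members.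

Where does the step end? The reaction energy in electronic energy between the separate, relaxed molecules of the two sides at ωB97M-V/def2-TZVP//B3LYP-D3(BJ)/def2-SVP in the gas phase for the trifluoromethyl member, -82.7 kcal/mol, is lower than that for the methoxymethyl member, -76.4 kcal/mol. A second pair of barriers comes from the geometry calculation itself: the barrier in electronic energy above the separated molecules at B3LYP-D3(BJ)/def2-SVP in the gas phase for the methoxymethyl member, 0.8 kcal/mol, is higher than that for the trifluoromethyl member, -4.4 kcal/mol.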